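`[nH]1c[c:7]([CH:5]2[CH2:1][CH2:8][N:6]([CH2:3]C3CCCCC3)[CH2:2][CH2:4]2)c2ccccc21`

We begin with a benzene ring fused to a pyrrole ring, which together make an indole; C7 of that indole is bonded to C5 of a piperidine ring, and the ring nitrogen N6 carries C3, a methylene group that leads on to a cyclohexane ring. Here is the drawing of this cyclohexylmethyl piperidinyl indole: `[nH]1c[c:7]([CH:5]2[CH2:1][CH2:8][N:6]([CH2:3]C3CCCCC3)[CH2:2][CH2:4]2)c2ccccc21`. We read the moving part as the piperidine ring itself, C4-C2-N6-C8-C1-C5, with N6 facing C5 across it. The step is a piperidine ring passing out of its chair. C3 on N6 is equatorial and C7 on C5 is equatorial in the starting chair. The source of the structures and energies is a neural network potential, OrbMol v2. From the chair the ring passes to a twist-boat.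

The forecaster took the relation between N6 and C5, opposite each other across the ring, as the deciding feature. In the starting chair both large groups pointed outward with no axial crowding, and the forecaster judged that start a deep minimum. Leaving the chair meant crossing a half-chair-like region where several ring torsions approached eclipsing, and the forecaster took a carbocycle of the same size as the baseline for that cost. Nitrogen seemed to soften it a little, with one hydrogen fewer to eclipse and the freedom to flatten around C2-N6 and N6-C8, while the indole added a small penalty as it brushed the hydrogens on C4 and C1. In the twist-boat the forecaster saw that the opposite pair could stay pseudo-equatorial, free of any flagpole contact, so the end was thought to carry mostly the intrinsic strain of the ring. Rotation of the indole and a weak attraction between its face and the ring hydrogens seemed likely to give a little of that back.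

We return to the board with the computed path. The potential aims to copy ωB97M-V in def2-TZVPD. We follow the ring atoms along it. The angle sum at N6 moves from about 335° through 340° at the saddle point to about 335°. The ring's puckering amplitude is 0.58 Å in the chair, 0.58 Å at the saddle and 0.78 Å in the twist-boat. Energies are gas-phase electronic energy, counted from the first minimum, except where stated. The ring makes a climb of 12.3 kcal/mol in electronic energy to the saddle point. The path began from one initial conformer. The forecast of 10.3 kcal/mol for the barrier in electronic energy proved 2.0 kcal/mol too low. The second minimum sits 7.5 kcal/mol above the first in electronic energy. For the end minus the start in electronic energy the forecast stood at 5.6 kcal/mol, 1.9 kcal/mol too low. The twist-boat faces a barrier of 4.8 kcal/mol in electronic energy for the way back. We also write down 12.3 kcal/mol as the free energy of activation at 298 K (low modes treated after Grimme). In free energy at 298 K the end lies at 7.5 kcal/mol against the start. The opposite chair lies beyond this step and was not calculated.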